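`c1cc2c(oc3c4c5c(cc(cc5)C)oc(=O)c4c[n:1]c32)cc1.c1(F)ccc(cc1)[CH2:2][Br:6]`

Which number is "the barrier" of this step?

The two bonds that matter are N1-C2 and C2-Br6, labelled in the reaction as drawn: `c1cc2c(oc3c4c5c(cc(cc5)C)oc(=O)c4c[n:1]c32)cc1.c1(F)ccc(cc1)[CH2:2][Br:6]>>c1c(F)ccc(c1)[CH2:2][n+:1]1c2c3c(oc2c2c(c1)c(oc1c2ccc(c1)C)=O)cccc3.[Br-:6]`. N1-C2 forms and C2-Br6 breaks. What happens here is a displacement of halide from an alkyl halide by a pyridine-type nitrogen. In the reactants N1 is a neutral ring nitrogen of the substrate, and C2 is the methylene carbon of the fluorobenzyl bromide, bonded to Br6 and to the fluorinated ring. In the products N1 bears a positive formal charge and is bonded to C2, and Br6 is a separate bromide anion.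

Between these pictures lies one saddle point, and your question splits in three. How high does it stand? Does that height change with the kind of energy? Does it change with the zero of the count?

To put a figure on it we need a convention: counting starts at the separated molecules, in gas-phase electronic energy, where nothing else is named. The origin of geometries and energies is the neural network potential OrbMol v2. The calculation gives the step a 27.3 kcal/mol barrier above the isolated molecules, in electronic energy. The path began from one initial conformer.

Now the kind of energy. The next kind to take up is free energy, with its low modes treated after Grimme. In that treatment each vibration's entropy lies between that of a harmonic oscillator and that of a free rotor, the softer the vibration the closer to the rotor, while zero-point energy and enthalpy stay harmonic. The same saddle point then shows a 41.6 kcal/mol barrier above the separate molecules, in free energy (298 K and 1 atm, low modes treated after Grimme). On the scale of free energy, the barrier counted from the separated molecules is 14.3 kcal/mol above its value in electronic energy.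

Now the zero. Two partners offer two of them: the isolated molecules, and the minimum that the pair forms with each other. Take the electronic energy again. The saddle point then shows a 39.6 kcal/mol barrier above the complex of both partners, in electronic energy. From the complex of the two partners the electronic barrier is 12.3 kcal/mol higher than from the separate molecules. Its free-energy counterpart is a 39.6 kcal/mol barrier above the complex of the two partners, in free energy. The potential stands in for ωB97M-V in def2-TZVPD.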